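`c1cc(-c2ccncc2)cc([C:9]2=[CH:2][C:8](=[O:6])[C:1](=[O:4])[O:7]2)c1`

On C9 of the five-membered ring in `c1cc(-c2ccncc2)cc([C:9]2=[CH:2][C:8](=[O:6])[C:1](=[O:4])[O:7]2)c1>>c1cc(-c2ccncc2)cc([C:9]([CH:2]=[C:8]=[O:6])=[O:7])c1.[C-:1]#[O+:4]` sits a phenyl ring, and this phenyl ring carries a pyridine ring at the position meta to C9, joined through the pyridine carbon para to the nitrogen. As drawn, from left to right, this step is a loss of carbon monoxide from a furan-2,3-dione to an alpha-oxoketene. The five ring atoms of the reactant are C9, C2, C8, C1 and O7. C9 is bonded to the aryl group, to O7 and, by a double bond, to C2, and C2 carries the one hydrogen of the ring. C8 is a ketone carbon with O6 as its oxygen. Its neighbour C1 is the carbonyl carbon of the cyclic ester, bonded to C8, to O7 and doubly to O4. Two bonds break, O7-C1 and C1-C8, and both of them are bonds of C1. C1 leaves with O4 as carbon monoxide; C1-O4, drawn double in the reactant, is drawn triple in that product, with a formal negative charge on C1 and a formal positive charge on O4. O7 stays on C9, and O7-C9 rises to a double bond, which makes C9 the ketone carbon that bears the aryl group. C2-C9 drops to a single bond. C8-C2 rises to a double bond. C8 ends as the ketene carbon, doubly bonded to both C2 and O6. Barriers are heights above the reactant at its lowest located minimum; the geometries are those optimised in the gas phase, and a solvent model enters by single-point energies on them; the level is B3LYP-D3(BJ)/def2-SVP throughout, and the kind of energy is electronic. This step's barrier stands at 31.6 kcal/mol in a conductor-like polarizable continuum model of acetonitrile and at 32.9 kcal/mol in the SMD (solvation model based on density) continuum model of acetonitrile, a shift of +1.3 kcal/mol with the change of model. Taking the 368 counted steps of the class together, the same change of model shifts the barrier by +1.2 kcal/mol in the median, and by +0.9 kcal/mol to +1.5 kcal/mol in eight of ten; this step, itself counted, lies within that span. With a further step of the class in view, the class's rule gives that step's barrier in the SMD model of acetonitrile as the one in the conductor-like model of acetonitrile plus 1.2 kcal/mol, the margin being 0.3 kcal/mol (so far does the span reach from its median); that margin is on the change of model alone. This step's barrier by the rule is 31.6 kcal/mol plus 1.2 kcal/mol, which is 32.8 kcal/mol; computed in the SMD model of acetonitrile, the barrier is 32.9 kcal/mol, a distance of 0.1 kcal/mol, inside the margin; the barrier in the conductor-like model of acetonitrile, left as it is, lies 1.3 kcal/mol from the value computed in the SMD model of acetonitrile.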